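Bonds to make and break in `C[CH2:8][CH2:5]N.O=[C:2]=[NH:6]>>C/[CH:8]=[CH:5]\N.O=[CH:2][NH2:6]`: C2-H5 and N6-H8 form, C5-H5 and C8-H8 break. The bonds that change in this step: a carbon-hydrogen bond forms, a hydrogen-nitrogen bond forms, two carbon-hydrogen bonds break, a carbon-carbon single bond becomes a double bond and a carbon-nitrogen double bond becomes a single bond; the members of its class, steps that start from two molecules, drawn from a public data set and recomputed here, share this pattern. In the steps of one class the same bonds change and the same ones share an atom; the members have at most 9 non-hydrogen atoms.

Note to self: the amine is propylamine, an open three-carbon chain with a methyl group on C8 and the amino group on C5, and C5 and C8 are the two neighbouring methylene carbons. Each of them carries two hydrogens as drawn; H5 is the one taken from C5, H8 the one taken from C8. The other molecule is isocyanic acid: C2 is doubly bonded to both the oxygen and N6 and has no hydrogen of its own, and N6 carries one hydrogen. Both hydrogens go over to this molecule in the same step, H5 onto C2 and H8 onto N6. C5-C8 rises to a double bond and N6-C2 drops to a single bond. At the saddle point the reacting atoms form a ring of six atoms: C5, C8, H8, N6, C2, H5. New in the products: an alkene with the methyl and amino groups cis across its double bond, and formamide, whose C2 now bears the former H5 and whose N6 now bears the former H8.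

Gas phase, electronic energies, barriers from the separated molecules; the geometries come from B3LYP-D3(BJ)/def2-SVP. This step's barrier reads 47.6 kcal/mol at B3LYP/def2-SVP and 43.2 kcal/mol at B3LYP-D3(BJ)/def2-SVP, a move by -4.4 kcal/mol. Among the 54 steps of its class computed alike the median move is -5.8 kcal/mol; between -6.6 kcal/mol and -4.8 kcal/mol lie eight of ten: this step lies over the upper end of that span. For a next step computed alike expect the barrier at B3LYP-D3(BJ)/def2-SVP within 1.0 kcal/mol of its barrier at B3LYP/def2-SVP plus the class's median: eight of ten or more of the counted steps lay inside. Taken as it is, this step's barrier at B3LYP/def2-SVP misses the one at B3LYP-D3(BJ)/def2-SVP by 4.4 kcal/mol; once the median is added the distance is 1.4 kcal/mol (the sum: 41.8 kcal/mol): outside the allowance. This step is itself among the 54 steps counted.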